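On the left of the drawing, a selenium carries a methyl group and an oxygen, and its third neighbour is a carbon with two methyl groups and an aldehyde group: `C[Se@@:9](=[O:8])[C@@:7](C)(C=O)[CH3:1]>>C[Se:9][OH:8].C[C:7](C=O)=[CH2:1]`. O8 sits on Se9, and Se9 sits on C7. C1 is one of the two methyl carbons on C7, and H1 is one of its hydrogens. So H1 has to pass from C1 to O8. The H1-O8 bond forms, H1-C1 breaks and C7-Se9 breaks. C1-C7 rises to a double bond and Se9-O8 drops to a single bond. The right side of the drawing holds two molecules, `C[Se]O` and `C=C(C)C=O`.

The step drawn here, read from left to right, is a selenoxide syn elimination.

The reacting atoms form a ring of five atoms at the transition state, and the aldehyde carbonyl group lies s-trans to the forming C1-C7 double bond. How high is that saddle point? And which figure goes in my notebook, when one saddle point can be quoted in several kinds of energy and from more than one zero?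

A word on the bookkeeping: the level is ωB97M-V/def2-TZVP//B3LYP-D3(BJ)/def2-SVP in the gas phase and the energies are given in electronic energy, unless something else is named; a barrier is counted from the reactant at its lowest located minimum. The calculation gives a 22.6 kcal/mol barrier in electronic energy above the reactant at its lowest located minimum at ωB97M-V/def2-TZVP//B3LYP-D3(BJ)/def2-SVP in the gas phase. Next in line comes a 19.6 kcal/mol barrier in electronic energy with zero-point energy above the reactant at its lowest located minimum at ωB97M-V/def2-TZVP//B3LYP-D3(BJ)/def2-SVP in the gas phase. Then there is a 19.3 kcal/mol barrier in enthalpy above the reactant at its lowest located minimum at ωB97M-V/def2-TZVP//B3LYP-D3(BJ)/def2-SVP in the gas phase. For free energy the figure is a 19.5 kcal/mol barrier in free energy (harmonic, 1 atm) above the reactant at its lowest located minimum at ωB97M-V/def2-TZVP//B3LYP-D3(BJ)/def2-SVP in the gas phase. Handling the soft vibrations differently brings a 19.6 kcal/mol barrier in free energy (low modes after Grimme, 1 atm) above the reactant at its lowest located minimum at ωB97M-V/def2-TZVP//B3LYP-D3(BJ)/def2-SVP in the gas phase.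

The standard state of a free energy for dissolved species is a fixed reference concentration for each species, taken in place of a reference pressure. On that reference the step stands at a 19.5 kcal/mol barrier in free energy (harmonic, 1 M) above the reactant at its lowest located minimum at ωB97M-V/def2-TZVP//B3LYP-D3(BJ)/def2-SVP in the gas phase. The version with the soft vibrations handled differently stands at a 19.6 kcal/mol barrier in free energy (low modes after Grimme, 1 M) above the reactant at its lowest located minimum at ωB97M-V/def2-TZVP//B3LYP-D3(BJ)/def2-SVP in the gas phase. The gap between the kinds can be read as a shift too: going from electronic energy to free energy (harmonic, 1 M) at B3LYP-D3(BJ)/def2-SVP in the gas phase lowers the barrier, counted from the reactant at its lowest located minimum, by 3.1 kcal/mol.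

From where is all this counted? The path has a starting point of its own, and the climb from it is a 22.6 kcal/mol barrier in electronic energy above the minimum at the reactant end of the path at ωB97M-V/def2-TZVP//B3LYP-D3(BJ)/def2-SVP in the gas phase.

Where does the step lead? The step has a reaction energy of -7.1 kcal/mol in electronic energy between the minima at the two ends of the path at ωB97M-V/def2-TZVP//B3LYP-D3(BJ)/def2-SVP in the gas phase. The path shows a reaction energy of -9.3 kcal/mol in electronic energy between the minima at the two ends of the path at B3LYP-D3(BJ)/def2-SVP in the gas phase.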